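Let us put the two molecules on the board. Here is `C=C/[CH:4]=[N+:6](/C)[CH2-:7]`: a vinyl group on C4, a methyl group on N6, and two hydrogens on C7. Its partner is `CO[C:1]#[CH:3]`, with a methoxy group on C1 and a hydrogen on C3. The second member of our pair swaps that methoxy group for an isopropyl group, giving `CC(C)[C:1]#[CH:3]`, and everything else stays as drawn. Now the step itself, `C=C/[CH:4]=[N+:6](/C)[CH2-:7].CO[C:1]#[CH:3]>>C=C[C@H:4]1[N:6](C)[CH2:7][C:1](OC)=[CH:3]1`: C4-C3 forms, C7-C1 forms, and a five-membered ring closes. The group we vary therefore sits directly on C1, an atom that takes one of the two new bonds.

What would we expect from these drawings alone? The forecaster reasoned that the methoxy group would push electron density onto C3 and leave C1 electron-poor. It expected the isopropyl group to polarize the triple bond only weakly. The forecaster argued that C7 should then bond to an electrophilic C1, and that C4 should pair with an electron-rich C3. The forecaster concluded that the methoxy member would have the lower barrier, and it guessed a size for the gap.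

Energies are given in electronic energy at ωB97M-V/def2-TZVP//B3LYP-D3(BJ)/def2-SVP in the gas phase and a barrier is counted from the separated molecules, unless something else is named. The blind forecast that the methoxy member would have the lower barrier holds: the barrier in electronic energy above the separated molecules at ωB97M-V/def2-TZVP//B3LYP-D3(BJ)/def2-SVP in the gas phase for the isopropyl member, 2.4 kcal/mol, is higher than that for the methoxy member, 0.7 kcal/mol. On the size of the gap, the blind forecast of 2.0 kcal/mol for the gap by which the methoxy member would lie below the other, both barriers taken in electronic energy above the separated molecules at ωB97M-V/def2-TZVP//B3LYP-D3(BJ)/def2-SVP in the gas phase, came out 0.3 kcal/mol too large, which counts as a hit. Across the pair, the calculation has it that the barrier in electronic energy above the separated molecules at ωB97M-V/def2-TZVP//B3LYP-D3(BJ)/def2-SVP in the gas phase of the isopropyl member lies 1.7 kcal/mol above that of the methoxy member.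

Now we walk up to each transition state and take the bonds one at a time. By bond order is meant the Wiberg bond order in the IAO basis, at B3LYP-D3(BJ)/def2-SVP. We start at C1, the atom that carries the group, and ask about C7-C1. The share of its change in bond order that C7-C1 has made at the transition state of the methoxy member, 21%, and that at the transition state of the isopropyl member, 24%, are about the same. The computed structures have C7-C1 measuring 2.33 Å at the transition state of the methoxy member and C7-C1 measuring 2.36 Å at the transition state of the isopropyl member.

Then we go to the other alkyne carbon, C3, and the bond it makes to C4. The share of its change in bond order that C4-C3 has made at the transition state of the isopropyl member, 19%, is larger than that at the transition state of the methoxy member, 12%. In the optimised geometries, C4-C3 at the transition state of the isopropyl member, 2.51 Å, is shorter than that bond at the transition state of the methoxy member, 2.80 Å.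

Within each member we can now set the two bonds against each other. For the methoxy member, C7-C1 at the transition state of the methoxy member, 2.33 Å, is shorter than C4-C3, 2.80 Å. For the isopropyl member, C7-C1 at the transition state of the isopropyl member, 2.36 Å, is shorter than C4-C3, 2.51 Å, and at the transition state of the isopropyl member, C7-C1 and C4-C3 are about equally far along. Along the path as a whole, the transition state is early in both members.

Where does the step end? In the calculation, the reaction energy in electronic energy between the separate, relaxed molecules of the two sides at ωB97M-V/def2-TZVP//B3LYP-D3(BJ)/def2-SVP in the gas phase for the methoxy member, -93.3 kcal/mol, is lower than that for the isopropyl member, -81.7 kcal/mol. Finally, a look at the barriers from the geometry optimisation itself: the barrier in electronic energy above the separated molecules at B3LYP-D3(BJ)/def2-SVP in the gas phase for the isopropyl member, 0.5 kcal/mol, is higher than that for the methoxy member, -1.2 kcal/mol.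

Does the C4-C3 distance at the transition state go along with the barrier here?

In this pair the lower barrier in electronic energy above the separated molecules at ωB97M-V/def2-TZVP//B3LYP-D3(BJ)/def2-SVP in the gas phase goes with the longer C4-C3 distance at the transition state.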